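On seeing the two structures, the forecaster pictured a single four-centre exchange around a ring of the four reacting atoms. The drawn reaction is `[H]/[N:4]=[N:6]\C.C[C:5](=O)[NH2:3]>>C[N:6]([NH:4][NH2:3])[C:5](C)=O`, and partner A is `C[C:5]([NH2:3])=O`, which bears N3 and C5, and partner B is `[H]/[N:4]=[N:6]\C`, which bears N4 and N6. As drawn, N6-C5 forms, N4-N3 forms and C5-N3 breaks.

The forecaster reasoned that the C5-N3 bond would resist stretching, since the lone pair on N3 was thought to be shared with the carbonyl group. It reasoned that N6 should be a weak nucleophile. It thought that N4 and N3 would repel each other through their lone pairs on approach. From these points the forecaster expected the exchange to be costly in energy. The forecaster argued that the carbonyl carbon should be pyramidalized before N3 could leave, so that C5-N3 would be stretched beyond its normal length at the saddle point. The forecaster assumed that the new nitrogen-nitrogen bond would trail the attack at carbon, so that N4-N3 should still be long there. With the bonds pictured about midway between their two ends, the forecaster expected a central transition state.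

The geometry comes before the energy. The optimised saddle point, with the reacting atoms in a ring of four atoms, has a single imaginary frequency of 634i cm-1. The amide bond starts with C5-N3 at 1.36 Å at the reactant end of the path, and the saddle point has C5-N3 at 1.71 Å at the transition state. On this length, the forecast of 1.85 Å for C5-N3 is 0.14 Å longer than the calculated value and counts as a hit. The new nitrogen-nitrogen contact appears in the same structure with N4-N3 at 1.82 Å, and it ends with N4-N3 at 1.41 Å at the product end of the path. The blind forecast of 1.95 Å for N4-N3 at the transition state is 0.13 Å longer than the calculated value and counts as a hit. The third bond of the ring is found with N6-C5 at 1.72 Å.

How far has each bond come at this point? A convention is needed here: by bond order is meant the Wiberg bond order in the IAO basis, by charge the IAO charge, at B3LYP-D3(BJ)/def2-SVP. In these terms N6-C5 has made 51% of its change in bond order at the transition state, N4-N3 has made 59% of its change in bond order and C5-N3 has made 48% of its change in bond order. By this measure, the guess that the new nitrogen-nitrogen bond would trail the attack at carbon does not hold. Over the set, the three forming and breaking bonds have made 53% of their change in bond order on average, and the calculation assigns a synchronicity of 0.94 at the transition state. The bond within partner B, N6-N4, has an N6-N4 bond order of 1.34 at the transition state. Regarding the place of the saddle point on the path, the blind forecast that the transition state would be central holds: this is a central transition state.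

The energies remain, and their convention is this: what follows is electronic energy at ωB97M-V/def2-TZVP on geometries from B3LYP-D3(BJ)/def2-SVP in the gas phase wherever nothing else is named, with each barrier counted from the complex of the two partners. A split of the energy between the partners is available: the electronic distortion energy of partner A at B3LYP-D3(BJ)/def2-SVP in the gas phase, 46.5 kcal/mol, is larger than that of partner B, 9.5 kcal/mol. Beside these two terms stands an electronic interaction energy of 1.9 kcal/mol between the two distorted partners at the transition state at B3LYP-D3(BJ)/def2-SVP in the gas phase. The two ends of the path are separated by a reaction energy of 7.5 kcal/mol in electronic energy between the minima at the two ends of the path at ωB97M-V/def2-TZVP//B3LYP-D3(BJ)/def2-SVP in the gas phase. Counted from the free partners, the geometry level itself yields a barrier of 57.8 kcal/mol in electronic energy above the separated molecules at B3LYP-D3(BJ)/def2-SVP in the gas phase. The climb to the saddle point comes out as a barrier of 70.1 kcal/mol in electronic energy above the complex of the two partners at ωB97M-V/def2-TZVP//B3LYP-D3(BJ)/def2-SVP in the gas phase. For this quantity, the blind forecast of 49.0 kcal/mol for the barrier in electronic energy above the complex of the two partners at ωB97M-V/def2-TZVP//B3LYP-D3(BJ)/def2-SVP in the gas phase lies 21.1 kcal/mol under the calculated value.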